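`CC(C)(C)[C@@H:7]1[CH:8]=[CH:9][CH2:2][S:6]1(=O)=O>>CC(C)(C)/[CH:7]=[CH:8]/[CH:9]=[CH2:2].O=[S:6]=O`

`CC(=O)c1ccc([C@@H:7]2[CH:8]=[CH:9][CH2:2][S:6]2(=O)=O)cc1>>CC(=O)c1ccc(/[CH:7]=[CH:8]/[CH:9]=[CH2:2])cc1.O=[S:6]=O`

As drawn, from left to right, either reaction is a cheletropic loss of sulfur dioxide from a 3-sulfolene to a diene.

One change separates the two reactants: the tert-butyl member has a tert-butyl group on C7, and the 4-acetylphenyl member has a 4-acetylphenyl group there. Everything else in the two reactants is drawn alike. Each reactant is a five-membered cyclic sulfone. Going round the ring: S6, C7, C8, C9, C2, and back to S6. S6 carries two doubly bonded oxygens, C8 and C9 share the ring's double bond, C2 is a methylene, and C7 is a stereocentre with one hydrogen plus the changed group.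

For both members, the drawing goes like this: C7-S6 breaks and C2-S6 breaks, and no bond forms between atoms that were apart in the reactant. C7-C8 rises to a double bond, C9-C2 rises to a double bond, and C8-C9 drops to a single bond.

Position of the change: the group sits directly on C7, a reacting atom and one end of the breaking C7-S6 bond. In the tert-butyl member, C7 is attached to a quaternary carbon with three methyl groups. In the 4-acetylphenyl member, C7 is attached to a benzene ring, and the acetyl group stands para to that attachment, further off from the reacting atoms.

Products: each member gives sulfur dioxide from S6 and its two oxygens, plus an open-chain diene running C7, C8, C9, C2. The changed group stays on C7, drawn trans across the C7-C8 double bond, and C2 is the terminal methylene.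

Both members' barriers are counted from the reactant at its lowest located minimum; all barriers here come from one level, B3LYP-D3(BJ)/def2-SVP, in the gas phase; each structure is optimised at B3LYP-D3(BJ)/def2-SVP, and the harmonic frequencies are computed on it at the same level; no lower barrier is named where the two lie within 1.0 kcal/mol; a zero-point-corrected energy holds the electronic energy and the zero-point energy of the harmonic vibrations.

The tert-butyl member comes to a barrier of 18.3 kcal/mol in electronic energy, the 4-acetylphenyl member to one of 15.7 kcal/mol; between the two lies a gap of 2.6 kcal/mol, the 4-acetylphenyl member being the lower.

In the zero-point-corrected energy one finds a barrier of 16.2 kcal/mol for the tert-butyl member and of 13.9 kcal/mol for the 4-acetylphenyl member; the gap is 2.3 kcal/mol, and the lower barrier is the 4-acetylphenyl member's.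

Going from electronic energy to the zero-point-corrected energy, the barrier of the tert-butyl member moves by -2.1 kcal/mol, that of the 4-acetylphenyl member by -1.8 kcal/mol; the gap between the two, counted as the 4-acetylphenyl member's barrier less the tert-butyl member's, changes from -2.6 kcal/mol to -2.3 kcal/mol, by 0.3 kcal/mol.

Among 397 counted pairs that 293 reactions of the class form, barriers move by 1.9 kcal/mol in the median, gaps by 0.2 kcal/mol, each taken without its sign; in eight of ten pairs the gap moves by 0.3 kcal/mol at most; counted over the 225 pairs whose gap is called in electronic energy: the same order in the zero-point-corrected energy in 211, the other order in none, too close to call in 14; this pair is one of those counted.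

Turning to a further pair of the class, the gap in the zero-point-corrected energy is usually found within 0.3 kcal/mol of the gap in electronic energy; a single barrier is another matter: its median move, 1.9 kcal/mol, is at least twice the gap's, 0.2 kcal/mol; none of these numbers says how accurate the harmonic treatment is.

Worked on this pair: a move of 0.3 kcal/mol, within the 0.3 kcal/mol that eight of ten keep; the order of the two holds, with the 4-acetylphenyl member the lower in electronic energy as in the zero-point-corrected energy.

How often such an estimate holds was counted on some computed cases of the class; for further cases it may hold less often.

Outside that comparison, on the same geometries, the more reliable ωB97M-V/def2-TZVP gives electronic barriers of 31.0 kcal/mol for the tert-butyl member and 29.4 kcal/mol for the 4-acetylphenyl member.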